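`C[NH:11][C:9](=O)N[N:8]=[CH2:4]>>C[NH:11][CH2:4][N:8]1N[C:9]1=O` is the first reaction, and `C[C:12](C)=[C:3](O)/[N:10]=[CH:1]/C>>C[CH:12](C)[C:3](O)=[N+:10]=[C-:1]C` is the second reaction. How close do the barriers of the hydrazone's ring closure and of the azadiene's hydrogen shift lie in electronic energy, how far apart in free energy, and which of the two is the higher?

Start with the first reaction. Its reactant, `C[NH:11][C:9](=O)N[N:8]=[CH2:4]`, is an open chain built around a carbonyl carbon, C9. C9 carries its oxygen by a double bond and a nitrogen on either side. One of these is N11, which holds a methyl group and one hydrogen. The other is an unlabelled nitrogen with one hydrogen, and it is bonded to N8. N8 is joined by a double bond to C4, a methylene group at the end of the chain. Read from the methylene end, the molecule is a hydrazone of formaldehyde; read from the other end, it is a urea with one methyl group. Four bonds change. N11-C4 forms, and the methylamino group now sits on the former methylene end. N11-C9 breaks, which frees the carbonyl carbon from that nitrogen. C9-N8 forms. C4-N8 drops to a single bond. The product, `C[NH:11][CH2:4][N:8]1N[C:9]1=O`, has a ring of three atoms: N8, the nitrogen with its hydrogen, and C9, which keeps its double bond to oxygen. Outside the ring N8 carries C4, now a saturated methylene link, and C4 carries N11 with its methyl group and its hydrogen. New at the end are the three-membered ring and the chain nitrogen-carbon-nitrogen; gone is the carbon-nitrogen double bond, and the urea unit is now cyclic. In effect the methylamino group walks from C9 to C4, and N8 takes its place on C9.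

Now the second reaction. Its reactant, `C[C:12](C)=[C:3](O)/[N:10]=[CH:1]/C`, is also an open chain, an azadiene. C12 bears two methyl groups and is joined by a double bond to C3. C3 holds a hydroxyl group and N10. N10 is joined by a double bond to C1, and C1 bears a methyl group and the hydrogen H1. C1-H1 breaks and C12-H1 forms: the hydrogen leaves one end of the four-atom chain and lands on the other end. C3-C12 drops to a single bond, and C3-N10 rises to a double bond. The product, `C[CH:12](C)[C:3](O)=[N+:10]=[C-:1]C`, has an isopropyl group on C3, with the former H1 on its middle carbon C12. N10 is drawn with a double bond on each side and a positive formal charge, and C1, left with its methyl group alone, is drawn with a negative one. The hydroxyl group stays on C3 throughout.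

Read side by side, the two drawings share several features. Each starts with an open chain that holds a carbon-nitrogen double bond, and each keeps every atom it started with. They part in much else. The hydrazone ends with a ring, the azadiene ends as an open chain. The hydrazone's product is drawn free of formal charges, the azadiene's product has two. In the ring closure two bonds form and one breaks; in the hydrogen shift one forms and one breaks. The hydrazone has three nitrogens and a carbonyl group, the azadiene one nitrogen and a hydroxyl group. Set side by side by the atoms that take part, in the second reaction a hydrogen is among the atoms whose bonds form or break, in the first reaction none is; both start from one molecule and end as one.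

Each barrier is counted from the minimum at the reactant end of the path; all stand at ωB97M-V/def2-TZVP on geometries from B3LYP-D3(BJ)/def2-SVP in the gas phase. Temperature 298.15 K; zero-point and thermal terms from a frequency calculation at B3LYP-D3(BJ)/def2-SVP. The barrier of the first reaction, kind by kind, in kcal/mol: 54.4 (electronic energy), 54.1 (with zero-point energy), 53.2 (enthalpy), 55.4 (free energy, harmonic, 1 atm), 55.2 (free energy, low modes after Grimme, 1 M). For the second reaction, in kcal/mol: 53.4 in electronic energy, 50.2 with zero-point energy, 49.8 as an enthalpy, 50.7 as a free energy (harmonic, 1 atm), 50.6 as a free energy (low modes after Grimme, 1 M). Moving the standard state from 1 atm to 1 M leaves both free-energy barriers as they are: in each reaction one species goes in and one saddle point comes out. Apart from the standard state, the last step moves the first reaction's barrier by -0.2 and the second's by -0.1 kcal/mol: the low modes' treatment after Grimme.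

For the hydrazone's ring closure and the azadiene's hydrogen shift, the two barriers, within 1.0 kcal/mol of each other in electronic energy, lie 4.6 kcal/mol apart in free energy (low modes after Grimme, 1 M), the first reaction's the higher. Between the hydrazone that closes its ring and the azadiene that moves its hydrogen, zero-point energy shifts the second reaction's barrier by -3.2 and the first reaction's by -0.3 kcal/mol; 2.9 kcal/mol lies between the two steps, and the lower one is the second reaction's. The drawings put two hydrogens on the methylene, three on the methyl group and one on each of two nitrogens for the hydrazone, nine on three methyl groups, one on the imine carbon and one on the oxygen for the azadiene, and the first reaction has seven modes above 2,500 cm-1 in the reactant and seven at the saddle point; the second has eleven and ten; in both the first count equals the number of bonds to hydrogen atoms. In the hydrogen shift C1-H1 breaks, and of the two zero-point steps the modes above 2,500 cm-1 give -0.5 in the first reaction and -4.4 kcal/mol in the second, 3.9 kcal/mol apart, the lower in the second reaction; all other modes together give +0.2 in the first and +1.2 kcal/mol in the second. Ring closure and hydrogen shift make one pair among many, and as in 79 of 100 pairs of this kind, the reaction with a hydrogen among the atoms whose bonds form or break has the lower zero-point step. The modes above 2,500 cm-1 are the stretches of the bonds to hydrogen; in the second reaction the hydrogen whose bond breaks has no such stretch at the saddle point, and that stretch's zero-point energy comes off the barrier. At the saddle point the hydrazone's reacting atoms form a ring of four, and among the 2,894 reactions from one molecule with no hydrogen among the atoms whose bonds form or break, whose changing bonds close a ring of four, the zero-point step has a median of -1.9 and its first and last tenth at -3.3 and -0.8 kcal/mol: the first reaction's, -0.3 kcal/mol, lies above the last. Hydrogen H1 of the azadiene goes from carbon C1 to carbon C12, and among the 830 reactions from one molecule, where a hydrogen goes from carbon to carbon, the zero-point step has a median of -3.7 and its first and last tenth at -5.2 and -2.7 kcal/mol: the second reaction's, -3.2 kcal/mol, lies between these two tenths.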